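How high is the barrier of the step `O=C[C:3]#[N+:1][S-:5].COC(=O)[C:9]#[C:6]c1ccccc1>>COC(=O)[c:9]1[c:3](C=O)[n:1][s:5][c:6]1-c1ccccc1`, and from what is it counted?

In `O=C[C:3]#[N+:1][S-:5]` the formyl group sits on C3, and C3 is joined to N1, which carries S5 at the far end of the chain. In `COC(=O)[C:9]#[C:6]c1ccccc1` the ester group sits on C9 and the phenyl group on C6, the two carbons of the triple bond. The bonds C3-C9 and S5-C6 form. The drawn product carries a five-membered ring that bears the ester, formyl and phenyl groups.

The step drawn here, read from left to right, is a 1,3-dipolar cycloaddition of a nitrile sulfide to an alkyne.

The forecaster reasoned that the sulfur end should be soft and nucleophilic and that the dipole carbon should be electrophilic. It reasoned that C6 should be the electrophilic alkyne carbon. Sulfur on C6 and C3 on C9 would then be a matched pairing. The formyl group on C3 should further improve overlap with the alkyne. The forecaster judged that a very reactive dipole should keep the barrier low despite a disubstituted alkyne. The forecaster expected a strongly negative reaction energy from the exchange of two pi bonds for two sigma bonds and from the loss of a high-energy dipole. It also expected a stabilised ring to add to that energy.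

The calculation can now speak to the first of these questions. Unless something else is named, an energy here is an electronic energy at ωB97M-V/def2-TZVP on geometries from B3LYP-D3(BJ)/def2-SVP in the gas phase, and a barrier is counted from the separated molecules. The step has a barrier in electronic energy above the separated molecules at ωB97M-V/def2-TZVP//B3LYP-D3(BJ)/def2-SVP in the gas phase that comes to 7.3 kcal/mol. On the height of this climb, the blind forecast of 13.0 kcal/mol for the barrier in electronic energy above the separated molecules at ωB97M-V/def2-TZVP//B3LYP-D3(BJ)/def2-SVP in the gas phase lies 5.7 kcal/mol over the calculated value.

The next kind of energy brings a barrier in electronic energy with zero-point energy above the separated molecules at ωB97M-V/def2-TZVP//B3LYP-D3(BJ)/def2-SVP in the gas phase that comes to 7.8 kcal/mol. The enthalpy of activation is the difference in enthalpy between the saddle point and the starting molecules, with zero-point and thermal energy included. For this step the value is a barrier in enthalpy above the separated molecules at ωB97M-V/def2-TZVP//B3LYP-D3(BJ)/def2-SVP in the gas phase that comes to 7.5 kcal/mol. Free energy then gives a barrier in free energy (harmonic, 1 atm) above the separated molecules at ωB97M-V/def2-TZVP//B3LYP-D3(BJ)/def2-SVP in the gas phase that comes to 20.3 kcal/mol. The treatment of the low modes leads to a barrier in free energy (low modes after Grimme, 1 atm) above the separated molecules at ωB97M-V/def2-TZVP//B3LYP-D3(BJ)/def2-SVP in the gas phase that comes to 21.3 kcal/mol. The standard state comes last, with a barrier in free energy (harmonic, 1 M) above the separated molecules at ωB97M-V/def2-TZVP//B3LYP-D3(BJ)/def2-SVP in the gas phase that comes to 18.4 kcal/mol. Both choices applied at once give a barrier in free energy (low modes after Grimme, 1 M) above the separated molecules at ωB97M-V/def2-TZVP//B3LYP-D3(BJ)/def2-SVP in the gas phase that comes to 19.4 kcal/mol.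

All of these figures start from the separated molecules. The second starting point is the complex that the two partners form. From there the saddle point stands at a barrier in electronic energy above the complex of the two partners at ωB97M-V/def2-TZVP//B3LYP-D3(BJ)/def2-SVP in the gas phase that comes to 14.7 kcal/mol. The free-energy counterpart is a barrier in free energy (harmonic, 1 M) above the complex of the two partners at ωB97M-V/def2-TZVP//B3LYP-D3(BJ)/def2-SVP in the gas phase that comes to 17.3 kcal/mol.

Now for where the step leads. The path has a -86.7 kcal/mol reaction energy in electronic energy between the minima at the two ends of the path at ωB97M-V/def2-TZVP//B3LYP-D3(BJ)/def2-SVP in the gas phase. The geometry optimisation gives a -76.0 kcal/mol reaction energy in electronic energy between the minima at the two ends of the path at B3LYP-D3(BJ)/def2-SVP in the gas phase. The step shows a -94.1 kcal/mol reaction energy in electronic energy between the separate, relaxed molecules of the two sides at ωB97M-V/def2-TZVP//B3LYP-D3(BJ)/def2-SVP in the gas phase. The blind forecast of -62.0 kcal/mol for the reaction energy in electronic energy between the separate, relaxed molecules of the two sides at ωB97M-V/def2-TZVP//B3LYP-D3(BJ)/def2-SVP in the gas phase lies 32.1 kcal/mol over the calculated value.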